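`CC(C)/[C:8](=[CH:1]/[C:4](C)=[O:9])[CH3:6]>>CC(C)[C:8](/[CH:1]=[C:4](/C)[OH:9])=[CH2:6]`

`CO/[C:8]([CH3:6])=[CH:1]/[C:4](C)=[O:9]>>CO[C:8](=[CH2:6])/[CH:1]=[C:4](/C)[OH:9]`

One class holds both reactions shown: taken from left to right as drawn, either one is a [1,5] sigmatropic shift of hydrogen from a methyl group, cis to the carbonyl group, to the oxygen of an enone or enal, giving a dienol.

The one change between the two structures is the group on C8: an isopropyl group in the isopropyl member, a methoxy group in the methoxy member. On the left-hand side of each reaction stands the enone: O9 is the carbonyl oxygen on C4, C1 is double-bonded to C8, and C6 is the methyl carbon on C8 that carries H6. On the right-hand side stands the dienol: O9 carries the former H6 as a hydroxyl group, and C6 is a terminal methylene carbon. The same bonds change in both members. The H6-O9 bond is new, and the H6-C6 bond is gone. C6-C8 rises to a double bond, and C1-C4 rises to a double bond. C8-C1 drops to a single bond, and C4-O9 drops to a single bond. On both sides the changed group sits directly on C8, an atom whose bonds change.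

The four numbers rest on the structures optimised at B3LYP-D3(BJ)/def2-SVP, on which the harmonic frequencies are computed at the same level; right-hand side less left-hand side, taken between the reactant and the product, each at its lowest located minimum: that is either member's reaction energy; a difference of 1.0 kcal/mol or less is too close to call; above that, the lower reaction energy is the more negative or less positive one; neither the level nor the medium changes: each number is a reaction energy at B3LYP-D3(BJ)/def2-SVP in the gas phase; each free energy is that of ideal gases at 1 atm and 298.15 K.

In electronic energy the reaction energy of the isopropyl member is 11.0 kcal/mol and that of the methoxy member 9.4 kcal/mol: a difference of 1.6 kcal/mol, and the methoxy member lies lower.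

In free energy the isopropyl member shows a reaction energy of 12.6 kcal/mol, the methoxy member one of 11.1 kcal/mol; the difference comes to 1.5 kcal/mol, and the lower value belongs to the methoxy member.

Run the methoxy member's reaction forwards and the isopropyl member's backwards, on paper: the energy of that exchange is the methoxy member's reaction energy less the isopropyl member's.

The step from electronic energy to free energy changes the reaction energy of the isopropyl member by +1.6 kcal/mol and that of the methoxy member by +1.7 kcal/mol; that takes the difference from -1.6 kcal/mol to -1.5 kcal/mol: a change of 0.1 kcal/mol.

The count for this class covers 75 pairs built from 67 reactions: the median shift of a reaction energy is 1.5 kcal/mol in size, the median change of a difference 0.3 kcal/mol; eight in ten differences change by 0.5 kcal/mol or less; of 44 pairs with a lower member in electronic energy, that member is still the lower in free energy in 39, the other one in none, and the call is too close in 5; that count includes this pair.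

For one more pair from the class, estimate the difference in free energy by the one in electronic energy; eight times out of ten the two lie within 0.5 kcal/mol; the lower member stays the lower in 39 of 44 pairs that can be ranked; for a single reaction energy the median shift is 1.5 kcal/mol, two times the difference's 0.3 kcal/mol or more; the counts compare one setting with the other and give no verdict on the harmonic treatment.

For this pair the rule is off by 0.1 kcal/mol, a miss within the 0.5 kcal/mol that covers eight pairs in ten; and the methoxy member keeps the lower reaction energy from electronic energy to free energy.

How often such an estimate holds was counted on some computed cases of the class; for further cases it may hold less often.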